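In `[O:6]=[CH:2][C@@H](C)C(=O)CCCCCCC.S1C(C)=C(C)N([C:5]1)C.CO>>C(CCCC)CCC([C@@H]([C@H:2]([c:5]1sc(C)c([n+]1C)C)[O-:6])C)=O.CO`, C2-C5 is the bond that has to be made, and C2-O6 drops to a single bond. The step is an addition of an N-heterocyclic carbene to an aldehyde, with methanol beside the oxygen. What sits on the reacting atoms? C2 is the aldehyde carbon: it carries a hydrogen, O6 and a neighbouring stereocentre, which bears a methyl group and a ketone carbonyl with a seven-carbon chain on it. The trimethylthiazolylidene is a five-membered ring. In it, C5 stands between the sulfur and a nitrogen that carries a methyl group, and C5 bears no hydrogen as drawn. In the product, O6 carries a formal negative charge and the ring nitrogen a formal positive one. The methanol is drawn alike on both sides. What has to be known next? How close do C5 and C2 stand at the transition state? How much of the new bond exists there, and how much of the double bond in C2-O6 remains? What does the step cost, and where does it finish? A word on terms: GFN2-xTB gave the Wiberg bond orders. The optimised transition state has C2-C5 measuring 2.15 Å in the transition structure, with a C2-C5 bond order of 0.34. On the carbonyl side, the same structure shows a C2-O6 bond order of 1.62. The product has C2-C5 of length 1.54 Å in the path's last minimum. Now the energies: numbers mean gas-phase electronic energy, measured from the minimum on the reactant side; at the reactant end the molecules form one complex. The source of structures and energies is the neural network potential OrbMol v2. The potential aims to copy ωB97M-V with def2-TZVPD. The electronic energies were corrected by a small network taught on related steps at the potential's target DFT level. How high is the step? In the calculation it has a 1.7 kcal/mol barrier. And where does it finish? The computation returns a reaction energy of -10.6 kcal/mol, between the minima at either end, where the products lie together as one complex. The barrier starts from one arrangement and conformer of the partners, and a lower one is not ruled out. Not drawn is a hydrogen bond at all three points, from a hydroxyl hydrogen of the methanol to O6. In one direction, forward or back, the barrier is near the method's error.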